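In `C[N:1]([CH2:5][CH:3]=[CH2:9])[C:8](c1ccccc1F)=[CH2:2]>>C/[N:1]=[C:8](\c1ccccc1F)[CH2:2][CH2:9][CH:3]=[CH2:5]`, the bond C2-C9 has to be made and the bond N1-C5 has to be broken. On the left, N1 carries a methyl group, the allyl chain that runs from C5 through C3 to C9, and C8, which bears the fluorophenyl ring and the methylene end C2. The step drawn here, read from left to right, is a Claisen-type [3,3]-sigmatropic rearrangement of an allyl vinyl or allyl aryl ether, sulfide or amine. The drawing also demands changes of bond order: C8-N1 rises to a double bond and C5-C3 rises to a double bond; C2-C8 drops to a single bond and C3-C9 drops to a single bond. The fluorophenyl ring stays on C8 and the methyl group stays on N1. The saddle point and the minima on both sides were optimised at B3LYP-D3(BJ)/def2-SVP, and at that saddle point the reacting atoms form a ring of six atoms in a boat shape. How high is the barrier for this step, and what reaction energy comes with it? How far do these numbers differ when other levels are applied as single points to the same structures?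

The setting, unless another is named: electronic energy, B3LYP-D3(BJ)/def2-SVP, the gas phase, with a barrier measured from the reactant at its lowest located minimum. The step requires a barrier of 38.3 kcal/mol in electronic energy above the reactant at its lowest located minimum at B3LYP-D3(BJ)/def2-SVP in the gas phase. The calculation assigns it a -7.0 kcal/mol reaction energy in electronic energy between the reactant and the product, each at its lowest located minimum at B3LYP-D3(BJ)/def2-SVP in the gas phase.

Single points on the structures already optimised give the step a barrier of 43.3 kcal/mol in electronic energy above the reactant at its lowest located minimum at ωB97M-V/def2-TZVP//B3LYP-D3(BJ)/def2-SVP in the gas phase. The whole step comes with a -8.3 kcal/mol reaction energy in electronic energy between the reactant and the product, each at its lowest located minimum at ωB97M-V/def2-TZVP//B3LYP-D3(BJ)/def2-SVP in the gas phase. Going from B3LYP-D3(BJ)/def2-SVP to ωB97M-V/def2-TZVP//B3LYP-D3(BJ)/def2-SVP, in electronic energy in the gas phase, raises the barrier, counted from the reactant at its lowest located minimum, by 5.0 kcal/mol.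

Another set of single points on those structures gives the step a barrier of 43.2 kcal/mol in electronic energy above the reactant at its lowest located minimum at ωB97X-D/6-311+G(d,p)//B3LYP-D3(BJ)/def2-SVP in the gas phase. For the whole step these single points give a -9.0 kcal/mol reaction energy in electronic energy between the reactant and the product, each at its lowest located minimum at ωB97X-D/6-311+G(d,p)//B3LYP-D3(BJ)/def2-SVP in the gas phase. Going from B3LYP-D3(BJ)/def2-SVP to ωB97X-D/6-311+G(d,p)//B3LYP-D3(BJ)/def2-SVP, in electronic energy in the gas phase, raises the barrier, counted from the reactant at its lowest located minimum, by 4.9 kcal/mol.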